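In `CN(C)[C:4]1=[CH:7][CH:3]=[CH:1]C[CH2:2]1>>CN(C)[C:4]1=[CH:2]C[CH2:1][CH:3]=[CH:7]1` the bonds that have to be made and broken are the two bonds to H2: H2-C1 forms and H2-C2 breaks. As drawn, from left to right, this step is a [1,5]-sigmatropic hydrogen shift.

The reactant, `CN(C)[C:4]1=[CH:7][CH:3]=[CH:1]C[CH2:2]1`, is a cyclohexadiene carrying a dimethylamino group. Its ring has six members, all of them carbon. Read round the ring from the substituted carbon, the atoms are C4, C7, C3, C1, an unlabelled methylene carbon and C2, and C2 is joined to C4. The reactant has its double bonds at C4-C7 and C3-C1, with the single bond C7-C3 between them. C2 is a ring methylene carbon with two hydrogens, one of which is H2. C1 carries one hydrogen and stands at the end of the diene opposite C4. H2 thus moves from one end to the other of the five-carbon chain C2, C4, C7, C3, C1. The unlabelled methylene carbon links C1 and C2 on the other side of the ring, and none of its bonds is among those that change.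

The four carbon-carbon bonds of that chain all change in the same step. C2-C4 rises to a double bond. C7-C3 rises to a double bond. C4-C7 drops to a single bond. C3-C1 drops to a single bond. C1 ends as a methylene carbon with two hydrogens, the former H2 among them, and C2 ends with one hydrogen. The product, `CN(C)[C:4]1=[CH:2]C[CH2:1][CH:3]=[CH:7]1`, is an isomer of the reactant and again a cyclohexadiene, now with its double bonds at C2-C4 and C7-C3.

The one substituent stands on a reacting atom. The dimethylamino group is bonded through its nitrogen to C4, which carries no hydrogen in either structure, and that carbon-nitrogen bond stays in place. C4 is an end of the diene in the reactant and an inner carbon of the diene in the product, where C2 and C3 are the ends. The neighbours of C4 in the chain, C2 and C7, carry hydrogen alone as substituents, and so do C3 and C1.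

Counted from the minimum at the reactant end of the path, the energies are electronic, at B3LYP-D3(BJ)/def2-SVP in the gas phase; how far a bond has come is measured by the share made of its change in Wiberg bond order from end to end of the path. The barrier comes to 44.7 kcal/mol, the reaction energy to +2.8 kcal/mol. At the saddle point H2-C1 measures 1.50 Å (bond order 0.44) and H2-C2 measures 1.53 Å (bond order 0.43). 51%: so far, on the mean, the two forming and breaking bonds have come at the saddle point; over 508 steps of the class, computed alike, the median is 49%, and the middle eight tenths run from 47% to 51%: this step lies at the upper edge of that span, within a point of its end. These steps split at their median reaction energy, -3.4 kcal/mol: the half with the lower reaction energies has its saddle points at a median of 49%, the other half at 50%: within a point of each other: in this class the two halves do not part; this step is of the half with the higher reaction energies. Beside two other classes computed alike, from the most downhill on, each with its median reaction energy and the median of how far the bonds have come at its saddle points: 165 steps of the kind a Curtius rearrangement: -47.7 kcal/mol, 35%; 142 steps of the kind a loss of carbon dioxide from a beta-lactone ([2+2] cycloreversion to an alkene): -14.7 kcal/mol, 59%; this step's own class, 508 steps: -3.4 kcal/mol, 49%. Eight of ten or more of the steps of this step's class keep within 2 points of its median; allow for as much on a next step of the class. At the more reliable ωB97M-V/def2-TZVP the median reaction energy for the Curtius rearrangement would be about -56 kcal/mol in place of -47.7 kcal/mol.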